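I start with the drawing and nothing else: `N#CC[N:7]=[N+:5]=[N-:3].C/[CH:6]=[CH:2]/C1CCC1>>C[C@H:6]1[N:7](CC#N)[N:5]=[N:3][C@@H:2]1C1CCC1`. The cyanomethyl group sits on N7. N7 begins the azide chain, N5 stands in the middle, and N3 is the bare end. In the alkene, C6 carries a methyl group and C2 carries a cyclobutyl ring. C6 and C2 share the double bond.

The step drawn here, read from left to right, is a 1,3-dipolar cycloaddition of an azide to an alkene.

I commit to the bonds now. N7-C6 forms, and N3-C2 forms. C6-C2 drops to a single bond, and N7-N5 drops to a single bond. The product carries a ring of five atoms: N7, N5, N3, C2 and C6.

How hard should that be? The forecaster reasoned that the alkene was electronically plain. It thought neither alkyl group gave a polarization to pair with the azide. The forecaster expected a comparatively large frontier-orbital gap. It reasoned that the cyanomethyl group would make the azide a slightly better electrophilic partner. It thought that would buy little here. It concluded that the barrier would be that of unactivated partners.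

And the energy of the whole step? The forecaster reasoned that a carbon-carbon pi bond and the azide pi system would give way to two new single bonds. It expected a step that ran downhill. It expected less release from an internal alkene than from a terminal one.

Now I need a number. Unless the sentence names something else, read every energy as electronic energy at ωB97M-V/def2-TZVP on geometries from B3LYP-D3(BJ)/def2-SVP in the gas phase and every barrier as measured from the separated molecules. For this step the calculation finds a barrier that comes to 18.4 kcal/mol above the separated molecules, in electronic energy at ωB97M-V/def2-TZVP//B3LYP-D3(BJ)/def2-SVP in the gas phase. The blind forecast of 23.0 kcal/mol for the barrier in electronic energy above the separated molecules at ωB97M-V/def2-TZVP//B3LYP-D3(BJ)/def2-SVP in the gas phase turned out 4.6 kcal/mol too high.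

Which zero am I using? The two partners can also sit together as a complex, and that gives me a second zero. From there I read a barrier that comes to 23.2 kcal/mol above the complex of the two partners, in electronic energy at ωB97M-V/def2-TZVP//B3LYP-D3(BJ)/def2-SVP in the gas phase. Counted from the complex of the two partners the barrier in electronic energy at B3LYP-D3(BJ)/def2-SVP in the gas phase is 6.3 kcal/mol higher than counted from the separated molecules. The depth of the complex is no sharp number here: in a double-zeta basis close partners borrow each other's basis functions, and that lowers both the complex and the transition state by a few kcal/mol against the separated molecules.

Next I change the method and keep the geometries. Side by side, the barrier in electronic energy above the separated molecules in the gas phase, always with the saddle point and the minima on both sides as optimised at B3LYP-D3(BJ)/def2-SVP, comes to 11.8 kcal/mol at B3LYP-D3(BJ)/def2-SVP, 12.1 kcal/mol at PBE0-D3(BJ)/def2-SVP, 15.6 kcal/mol at PBE0-D3(BJ)/def2-TZVP, 17.0 kcal/mol at ωB97X-D/6-311+G(d,p) and 18.4 kcal/mol at ωB97M-V/def2-TZVP. I take the changes one at a time. On the swap of functional alone, going from B3LYP-D3(BJ)/def2-SVP to PBE0-D3(BJ)/def2-SVP//B3LYP-D3(BJ)/def2-SVP, in electronic energy in the gas phase, moves the barrier, counted from the separated molecules, by 0.3 kcal/mol: the two values count as about the same. Swapping the basis as well as the functional, going from B3LYP-D3(BJ)/def2-SVP to PBE0-D3(BJ)/def2-TZVP//B3LYP-D3(BJ)/def2-SVP, in electronic energy in the gas phase, raises the barrier, counted from the separated molecules, by 3.8 kcal/mol. With a different functional and basis again, going from B3LYP-D3(BJ)/def2-SVP to ωB97X-D/6-311+G(d,p)//B3LYP-D3(BJ)/def2-SVP, in electronic energy in the gas phase, raises the barrier, counted from the separated molecules, by 5.2 kcal/mol.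

Solvent comes last, with two solvents and two continuum models of each. I begin with the first model of the first solvent: the barrier, counted from the separated molecules, rises by 1.3 kcal/mol on the way from the gas phase into a conductor-like polarizable continuum model of acetonitrile, at B3LYP-D3(BJ)/def2-SVP, in electronic energy. Its second model is next: the barrier, counted from the separated molecules, moves by 0.1 kcal/mol on the way from the gas phase into the SMD (solvation model based on density) continuum model of acetonitrile, at B3LYP-D3(BJ)/def2-SVP, in electronic energy: the two values count as about the same. Then I turn to the other solvent: the barrier, counted from the separated molecules, moves by 0.8 kcal/mol on the way from the gas phase into a conductor-like polarizable continuum model of toluene, at B3LYP-D3(BJ)/def2-SVP, in electronic energy: the two values count as about the same. Its second model closes the round: the barrier, counted from the separated molecules, moves by 0.3 kcal/mol on the way from the gas phase into the SMD (solvation model based on density) continuum model of toluene, at B3LYP-D3(BJ)/def2-SVP, in electronic energy: the two values count as about the same.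

Now I follow the step to where it leads. I get a reaction energy that comes to -29.2 kcal/mol between the minima at the two ends of the path, in electronic energy at ωB97M-V/def2-TZVP//B3LYP-D3(BJ)/def2-SVP in the gas phase. I also get a reaction energy that comes to -25.0 kcal/mol between the minima at the two ends of the path, in electronic energy at B3LYP-D3(BJ)/def2-SVP in the gas phase. I then read a reaction energy that comes to -36.7 kcal/mol between the separate, relaxed molecules of the two sides, in electronic energy at ωB97M-V/def2-TZVP//B3LYP-D3(BJ)/def2-SVP in the gas phase. The blind forecast of -21.0 kcal/mol for the reaction energy in electronic energy between the separate, relaxed molecules of the two sides at ωB97M-V/def2-TZVP//B3LYP-D3(BJ)/def2-SVP in the gas phase turned out 15.7 kcal/mol too high.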